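`O=[S:1]1(=O)[CH2:2][CH:9]=[CH:5][C@H:7]1F>>O=[S:1]=O.F/[CH:7]=[CH:5]\[CH:9]=[CH2:2]`

`O=[S:1]1(=O)[CH2:2][CH:9]=[CH:5][C@H:7]1c1ccccc1F>>O=[S:1]=O.Fc1ccccc1/[CH:7]=[CH:5]\[CH:9]=[CH2:2]`

Each of the two reactions drawn here, read from left to right, is a cheletropic loss of sulfur dioxide from a 3-sulfolene to a diene.

One group is changed between the two structures: the fluoro member has a fluorine atom on C7, and the 2-fluorophenyl member has a benzene ring on C7, bonded through one ring carbon and carrying fluorine on the ring carbon next to that one. Everything else in the drawings is identical. Each starting molecule is a five-membered ring of one sulfur and four carbons, and the sulfur bears two oxygens as a sulfone. Going round the ring from S1 in both members, we meet the methylene C2, then C9 and C5, joined by the ring's double bond, then C7, which bears one hydrogen besides its group. Two bonds break, C2-S1 and C7-S1, and both are bonds to the sulfur. No new bond forms between atoms that were apart. The four carbons stay bonded in a chain: C2-C9 rises to a double bond, C5-C7 rises to a double bond, and C9-C5 drops to a single bond. The changed group sits directly on a reacting atom, C7. The products are sulfur dioxide and an open-chain diene with the group on its end carbon, C7.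

Both members' barriers are counted from the reactant at its lowest located minimum; each structure is the one optimised at B3LYP-D3(BJ)/def2-SVP, whatever the level of its energy; two barriers that lie 1.0 kcal/mol or less apart count as too close to call; the kind of energy and the medium stay the same throughout: electronic energy, in the gas phase.

At B3LYP-D3(BJ)/def2-SVP the barrier is 17.5 kcal/mol for the fluoro member and 18.3 kcal/mol for the 2-fluorophenyl member; at 0.8 kcal/mol apart the two are too close to call.

For the fluoro member the barrier at ωB97M-V/def2-TZVP is 31.9 kcal/mol, for the 2-fluorophenyl member it is 33.5 kcal/mol: the fluoro member has the lower one, by 1.6 kcal/mol.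

From B3LYP-D3(BJ)/def2-SVP to ωB97M-V/def2-TZVP the fluoro member's barrier moves by +14.4 kcal/mol and the 2-fluorophenyl member's by +15.2 kcal/mol; the gap between the two, counted as the 2-fluorophenyl member's barrier less the fluoro member's, changes from +0.8 kcal/mol to +1.6 kcal/mol, by 0.8 kcal/mol.

For the 397 pairs counted in this class, which 293 reactions make up, the sizes of the moves have these medians: 13.9 kcal/mol for a barrier, 0.6 kcal/mol for a gap; for eight of ten gaps the move is 1.1 kcal/mol or less; among the 225 pairs with a called gap at B3LYP-D3(BJ)/def2-SVP the order is the same at ωB97M-V/def2-TZVP for 188, the other way round for none and too close to call for 37; this pair is among those counted.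

With a further pair of the class in view, what the gap is at B3LYP-D3(BJ)/def2-SVP serves as the estimate at ωB97M-V/def2-TZVP, and 1.1 kcal/mol is what eight of ten keep within; a single barrier is another matter: its median move, 13.9 kcal/mol, is at least twice the gap's, 0.6 kcal/mol; none of these numbers says how accurate either level is.

Here the gap moves by 0.8 kcal/mol and so lies within the 1.1 kcal/mol that eight of ten keep; the order of the two is too close to call at B3LYP-D3(BJ)/def2-SVP and called at ωB97M-V/def2-TZVP, with the fluoro member the lower.

How often such an estimate holds was counted on some computed cases of the class; for further cases it may hold less often.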